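`C[C:2](C[NH:9][C:7](=O)O)=[O:8]`

Which bonds between the labelled atoms N9, C2, C7 and O8 have to be made and broken in `C[C:2](C[NH:9][C:7](=O)O)=[O:8]>>C[C:2]1([O:8][C:7](=O)O)C[NH:9]1`? What is called its class here: steps of two public data sets, computed anew, whose bonds form, break and change in order between the same elements and in the same pattern as this one's.

Two bonds form, N9-C2 and C7-O8. One bond breaks, N9-C7. The double bond C2-O8 drops to a single bond. These four atoms carry the whole change: every other bond stands on both sides as drawn, and no atom bears a formal charge on either side.

What is the reactant? It is one open chain, a carbamic acid whose nitrogen carries a ketone side chain. C2 is the ketone carbon, with O8 as its doubly bonded oxygen, and it bears a methyl group and a methylene group. That methylene group links C2 to N9. N9 bears one hydrogen and is joined to C7. C7 is the carboxyl carbon, with one doubly bonded oxygen and one hydroxyl group.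

How do the partners change? C7 exchanges N9 for O8 as a partner. C2 keeps O8 and takes on N9. At the saddle point the reacting atoms N9, C2, O8 and C7 form a ring of four atoms.

What is new in the product? The N9-C2 bond closes a three-membered ring of C2, the methylene carbon and N9, an aziridine. C2 now bears the methyl group and O8 beside its two ring bonds. O8 links C2 to C7, which keeps its doubly bonded oxygen and its hydroxyl group, a monoester of carbonic acid. N9 keeps its hydrogen.

Geometries from B3LYP-D3(BJ)/def2-SVP; on them electronic energies in the gas phase, barriers from the minimum at the reactant end of the path. This step's barrier is 67.0 kcal/mol at M06-2X/def2-TZVP and 67.5 kcal/mol at ωB97M-V/def2-TZVP: it moves by +0.5 kcal/mol. Among the 96 steps of its class computed alike the median move is -0.6 kcal/mol; between -2.4 kcal/mol and +0.5 kcal/mol lie eight of ten: this step lies at the upper edge of that span. A next step of this class computed alike: its barrier at M06-2X/def2-TZVP plus the class's median, give or take 1.8 kcal/mol, is what to expect at ωB97M-V/def2-TZVP: it held in eight of ten or more of these steps. For this step too the sum came within the allowance: 66.4 kcal/mol, 1.1 kcal/mol from its barrier at ωB97M-V/def2-TZVP; with nothing added the two barriers lie 0.5 kcal/mol apart; this step is one of the 96 steps counted.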